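Which bonds have to be made and broken here? Read them off the labels of the drawing: `CC[N+:8](=[CH2:6])[O-:5].C[C:2]#[C:7]c1ccccn1>>CC[N:8]1[CH2:6][C:7](c2ccccn2)=[C:2](C)[O:5]1`. C6-C7 forms, a new bond from the methylene carbon to the alkyne carbon that carries the pyridine ring. O5-C2 forms too, a new bond from the oxygen to the alkyne carbon that carries the methyl group. Do you see a bond that breaks outright? The drawing has none: C6-N8 drops to a single bond, and C7-C2 drops to a double bond. In the drawn product, N8, C6, C7, C2 and O5 make up a five-membered ring, and N8 still carries its ethyl group. The step drawn here, read from left to right, is a 1,3-dipolar cycloaddition of a nitrone to an alkyne.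

Where do the structures come from? The saddle point and the minima on both sides were optimised at B3LYP-D3(BJ)/def2-SVP, where the reacting atoms at the saddle point form a ring of five atoms. Every other level you meet today is a single point on those structures. That leaves two open questions for you. How high is the barrier, and how far does the number differ from level to level?

The level is B3LYP-D3(BJ)/def2-SVP in the gas phase, the energies are given in electronic energy and a barrier is counted from the separated molecules, unless something else is named. The climb to the saddle point comes out as a 5.4 kcal/mol barrier above the separated molecules, in electronic energy at B3LYP-D3(BJ)/def2-SVP in the gas phase. For the step as a whole, the calculation gives a reaction energy that comes to -55.2 kcal/mol between the separate, relaxed molecules of the two sides, in electronic energy at B3LYP-D3(BJ)/def2-SVP in the gas phase.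

What does a change of basis set alone give you? Take B3LYP-D3(BJ)/6-31G(d). The climb on this single point is a 5.1 kcal/mol barrier above the separated molecules, in electronic energy at B3LYP-D3(BJ)/6-31G(d)//B3LYP-D3(BJ)/def2-SVP in the gas phase. The whole step carries a reaction energy that comes to -56.4 kcal/mol between the separate, relaxed molecules of the two sides, in electronic energy at B3LYP-D3(BJ)/6-31G(d)//B3LYP-D3(BJ)/def2-SVP in the gas phase. With B3LYP-D3(BJ)/def2-SVP as the reference, B3LYP-D3(BJ)/6-31G(d)//B3LYP-D3(BJ)/def2-SVP moves the barrier, counted from the separated molecules, by no more than 0.3 kcal/mol, in electronic energy in the gas phase: the two values count as about the same.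

Now hold that basis set and change the method. What does M06-2X/6-31G(d) give? Here the climb stands at a 7.3 kcal/mol barrier above the separated molecules, in electronic energy at M06-2X/6-31G(d)//B3LYP-D3(BJ)/def2-SVP in the gas phase. The step comes with a reaction energy that comes to -60.2 kcal/mol between the separate, relaxed molecules of the two sides, in electronic energy at M06-2X/6-31G(d)//B3LYP-D3(BJ)/def2-SVP in the gas phase. With B3LYP-D3(BJ)/def2-SVP as the reference, M06-2X/6-31G(d)//B3LYP-D3(BJ)/def2-SVP gives a barrier, counted from the separated molecules, that is 1.9 kcal/mol higher, in electronic energy in the gas phase.

The next single point is ωB97X-D/def2-SVP. You find an 8.0 kcal/mol barrier above the separated molecules, in electronic energy at ωB97X-D/def2-SVP//B3LYP-D3(BJ)/def2-SVP in the gas phase. Beside it stands a reaction energy that comes to -59.9 kcal/mol between the separate, relaxed molecules of the two sides, in electronic energy at ωB97X-D/def2-SVP//B3LYP-D3(BJ)/def2-SVP in the gas phase. With B3LYP-D3(BJ)/def2-SVP as the reference, ωB97X-D/def2-SVP//B3LYP-D3(BJ)/def2-SVP gives a barrier, counted from the separated molecules, that is 2.6 kcal/mol higher, in electronic energy in the gas phase.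

One level is left, and it brings a third basis set: PBE0-D3(BJ)/def2-TZVP. This single point yields an 8.7 kcal/mol barrier above the separated molecules, in electronic energy at PBE0-D3(BJ)/def2-TZVP//B3LYP-D3(BJ)/def2-SVP in the gas phase. For the step as a whole you have a reaction energy that comes to -56.0 kcal/mol between the separate, relaxed molecules of the two sides, in electronic energy at PBE0-D3(BJ)/def2-TZVP//B3LYP-D3(BJ)/def2-SVP in the gas phase. With B3LYP-D3(BJ)/def2-SVP as the reference, PBE0-D3(BJ)/def2-TZVP//B3LYP-D3(BJ)/def2-SVP gives a barrier, counted from the separated molecules, that is 3.3 kcal/mol higher, in electronic energy in the gas phase.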